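Every bond stays where it is on both sides of the step, and the start and the end share a single drawing. Here are compound P, `[O:2]1c2c(cc(O)c(OC)c2)CC[C@H:5]1[C:6](=[O:1])[NH:3][c:4]1ccccc1`, and compound Q, `C1CN([C@@H]2CN(c3c(C)[cH:10][c:11](cc3)[NH:8][C:13](=[O:12])[CH:9]3C(C)(C)C3(C)C)CC2)[C@H](C)C1`. Each shows a turn about the bond from carbon to nitrogen of an N-aryl amide. At the moving part they look alike: a carbonyl carbon is bonded to a nitrogen that carries a hydrogen and an aromatic ring, and in each ring the carbons flanking the point of attachment hold only hydrogen. Behind both geometries and energies stands OrbMol v2 (a neural network potential). The groups around that amide are where the drawings part ways. In compound P, C6 is bonded to C5, a ring carbon that also holds the ring oxygen O2, and C4 belongs to an unsubstituted phenyl ring. In compound Q, C13 is bonded to C9 of a cyclopropane ring with methyl groups on its remaining carbons, and C11 belongs to a benzene ring bearing a methyl group and a pyrrolidine ring. That pyrrolidine carries another pyrrolidine through its nitrogen, and this outer ring holds a methyl group. These molecules differ in more than the groups beside the axis. Compound P comes first. C4 and H3 of compound P trade places: C4 is on the side of O1 at the outset, H3 at the finish. C6-N3 of compound P goes from 1.36 Å at the outset to 1.44 Å at the top and to 1.37 Å at the finish. Now keep an eye on the amide hydrogen and the ring oxygen beside C5. At the top the distance H3···O2 of compound P comes to 3.6 Å; it is 2.0 Å at the outset and 3.7 Å at the finish. A turn about C5-C6 of compound P comes with the motion, and a turn about N3-C4 of compound P comes with the motion. The zero is the first minimum, in gas-phase electronic energy. The calculation shows a 20.8 kcal/mol barrier for compound P. Each barrier comes from one starting conformer only. The end of compound P lies 5.7 kcal/mol above the start. OrbMol v2 was trained to match ωB97M-V in def2-TZVPD. Turn now to compound Q, with its cyclopropane beside the carbonyl. The side of O12 of compound Q is held by C11 at the outset and by H8 at the finish. At the outset the torsion O12-C13-N8-H8 of compound Q is about 175°, at the top 69°, at the finish about 5°. At the outset the torsion O12-C13-N8-C11 of compound Q is about 0°, at the top -58°, at the finish about -175°. At the top C11 and H8 of compound Q straddle the carbonyl plane and lean toward O12. At the outset C13-N8 of compound Q is 1.37 Å, at the top 1.46 Å, at the finish 1.37 Å. At the top the total of the bond angles around N8 of compound Q comes to about 335°; it is 360° at the outset and 360° at the finish. C13-C9 of compound Q goes from 1.49 Å at the outset to 1.47 Å at the top and to 1.49 Å at the finish. C11-N8 of compound Q turns as well on the way. The twist about C11-N8 (zero when flat) of compound Q is about 15° at the outset, about 40° at the top and about 50° at the finish. The energy profile places a saddle point 14.8 kcal/mol above the start for compound Q. End minus start of compound Q is 0.5 kcal/mol, too little to call one the lower. Each molecule has one computed transition state here, and others may exist. Now set the two amides side by side on the energy scale. The barrier of compound P is 6.0 kcal/mol higher than that of compound Q.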